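Bonds to make and break, read off `N#CC[N:2]=[N+:7]=[N-:6].C[C:3]#[CH:9]>>C[c:3]1[n:6][n:7][n:2](CC#N)[cH:9]1`: N2-C9 and N6-C3 are the new bonds, and no bond breaks outright. The step drawn here, read from left to right, is a 1,3-dipolar cycloaddition of an azide to an alkyne.

The left side holds two molecules. The azide is a chain of three nitrogens, N2, N7 and N6, with a formal plus charge on N7 and a formal minus charge on N6. N2 carries a methylene carbon, and that carbon bears the cyano group. The alkyne is a three-carbon molecule with the triple bond C9-C3: C9 is the terminal carbon and carries one hydrogen, while C3 carries the methyl group. The right side is one neutral molecule, a triazole, whose five-membered ring runs C3, N6, N7, N2, C9. C9-C3 and N7-N6 are both ring bonds there. The substituted azide end N2 is joined to the hydrogen-bearing C9, and the other azide end N6 to the methyl-bearing C3.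

By reaction energy is meant the difference between the separate, relaxed molecules of the two sides; all energies are electronic energies in the gas phase; both levels are run on one set of geometries, from B3LYP-D3(BJ)/def2-SVP. This step's reaction energy is -68.5 kcal/mol at B3LYP/def2-SVP and -73.3 kcal/mol at B3LYP-D3(BJ)/def2-SVP: the reaction energy shifts by -4.8 kcal/mol. Among the 427 steps counted for this class, the same change of level shifts the reaction energy by -6.7 kcal/mol in the median, by -8.2 kcal/mol to -5.3 kcal/mol in eight of ten; this step is among those counted and lies over that span. With a further step of this class in hand, the reaction energy at B3LYP-D3(BJ)/def2-SVP is estimated as the one at B3LYP/def2-SVP less 6.7 kcal/mol, give or take 1.5 kcal/mol, as far as that span reaches from the median; the margin is on the shift between the two levels alone, not on how accurate either level is. Applied to this step, the rule turns -68.5 kcal/mol into -75.2 kcal/mol (less 6.7 kcal/mol); the calculation at B3LYP-D3(BJ)/def2-SVP has -73.3 kcal/mol, a gap of 1.9 kcal/mol, outside the margin.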